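Question: what is the barrier of the step `CC(C)[C:3]#[N+:2][N-:6][C:8](C)=[CH2:7]>>CC(C)[C:3]1=[N:2][N:6]=[C:8](C)[CH2:7]1`, and how many values can one saddle point carry?

The bond that has to be made is C3-C7, between C3, which carries the isopropyl group, and the methylene end C7. No bond is drawn as breaking outright; the other drawn changes are changes of order. C3-N2 goes from a triple to a double bond as drawn. N6-C8 rises to a double bond. C8-C7 drops to a single bond. The formal charges on N2 and N6 are gone from the drawing. The open chain `[CH2:7]=[C:8](C)[N-:6][N+:2]#[C:3]C(C)C` has become the ring `C[C:8]1=[N:6][N:2]=[C:3](C(C)C)[CH2:7]1`, which runs C3, N2, N6, C8, C7 and back to C3.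

As drawn, from left to right, this step is a 1,5-electrocyclisation of an N-vinyl nitrile imine.

An answer needs a height for the saddle point between these two structures. How high does it stand above the open chain? And when the geometries stay as they are and only the level of theory changes, what becomes of that height? A barrier is tied to a choice of energy, zero, level and medium, and that choice has to be named before the number.

The setting, unless another is named: electronic energy, ωB97M-V/def2-TZVP//B3LYP-D3(BJ)/def2-SVP, the gas phase, with a barrier measured from the reactant at its lowest located minimum.

For the closure of C3-C7, the calculation finds a 14.1 kcal/mol barrier above the reactant at its lowest located minimum, in electronic energy at ωB97M-V/def2-TZVP//B3LYP-D3(BJ)/def2-SVP in the gas phase.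

The second question keeps the structures and changes the method of reckoning their energies. Side by side, one set of structures, the saddle point and the minima on both sides as optimised at B3LYP-D3(BJ)/def2-SVP, gives a barrier in electronic energy above the reactant at its lowest located minimum in the gas phase of 17.1 kcal/mol at B3LYP-D3(BJ)/def2-SVP, 16.3 kcal/mol at B3LYP-D3(BJ)/def2-TZVP, 16.8 kcal/mol at PBE0-D3(BJ)/def2-SVP, 15.6 kcal/mol at PBE0-D3(BJ)/def2-TZVP and 14.1 kcal/mol at ωB97M-V/def2-TZVP.

Each of these values can now be set against the level on which the structures were optimised. With the functional kept and the basis set changed, from B3LYP-D3(BJ)/def2-SVP to B3LYP-D3(BJ)/def2-TZVP//B3LYP-D3(BJ)/def2-SVP the barrier, counted from the reactant at its lowest located minimum, moves by 0.8 kcal/mol: the two values count as about the same; both barriers are in electronic energy in the gas phase. With the basis set kept and the functional changed, from B3LYP-D3(BJ)/def2-SVP to PBE0-D3(BJ)/def2-SVP//B3LYP-D3(BJ)/def2-SVP the barrier, counted from the reactant at its lowest located minimum, moves by 0.3 kcal/mol: the two values count as about the same; both barriers are in electronic energy in the gas phase. With both changed, from B3LYP-D3(BJ)/def2-SVP to PBE0-D3(BJ)/def2-TZVP//B3LYP-D3(BJ)/def2-SVP the barrier, counted from the reactant at its lowest located minimum, falls by 1.5 kcal/mol; both barriers are in electronic energy in the gas phase.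

Where does the path lead once the ring has closed?

The step has a reaction energy that comes to -50.1 kcal/mol between the minima at the two ends of the path, in electronic energy at ωB97M-V/def2-TZVP//B3LYP-D3(BJ)/def2-SVP in the gas phase.

It also has a reaction energy that comes to -39.4 kcal/mol between the minima at the two ends of the path, in electronic energy at B3LYP-D3(BJ)/def2-SVP in the gas phase.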